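In the step `COC(=O)[C:4]#[N+:5][O-:2].FC(F)(F)Oc1ccc([C:3]#[N:8])cc1>>COC(=O)[c:4]1[n:5][o:2][c:3](-c2ccc(OC(F)(F)F)cc2)[n:8]1`, which bonds have to be made and broken, what stands on each side, and what do the calculations give for it?

The step drawn here, read from left to right, is a 1,3-dipolar cycloaddition of a nitrile oxide to a cyano group.

Two bonds have to be made, C4-N8 and O2-C3, and no bond between the labelled atoms breaks as drawn. C4-N8 joins the carbon of the nitrile oxide to the nitrogen of the cyano group, and O2-C3 joins the oxygen of the nitrile oxide to the carbon of the cyano group. The first reactant is a nitrile oxide that is also a methyl ester: C4 is triple-bonded to N5, N5 carries the positive formal charge, and O2, bonded to N5, carries the negative one. The other bond at C4 goes to the carbonyl carbon of the ester group. The second reactant is an aryl nitrile: C3 is triple-bonded to N8, and N8 has no further substituent. C3 is bonded to a benzene ring, and the ring has a trifluoromethoxy group at the position para to C3. The product is one molecule with no formal charges, an oxadiazole with a ring of five atoms in the sequence C4, N5, O2, C3, N8. The ester group stands on C4 and the substituted benzene ring on C3. Written with alternating bonds, this ring has C4-N5 and N8-C3 as double bonds, each of them triple on the reactant side.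

By reaction energy is meant the difference between the separate, relaxed molecules of the two sides; both levels are run on one set of geometries, from B3LYP-D3(BJ)/def2-SVP; the comparison is of electronic energies in the gas phase. At B3LYP/def2-SVP this step's reaction energy is -51.9 kcal/mol; at B3LYP-D3(BJ)/def2-SVP it is -56.4 kcal/mol; that is a shift of -4.5 kcal/mol. Among the 67 steps counted for this class, the median shift is -4.4 kcal/mol and eight of ten fall between -5.0 kcal/mol and -3.7 kcal/mol; this step, one of those counted, lies inside that span. For a further step of this class, its reaction energy at B3LYP/def2-SVP less 4.4 kcal/mol stands for the one at B3LYP-D3(BJ)/def2-SVP; 0.7 kcal/mol is the margin (how far that span reaches from its median); the margin tells how well the one level can stand in for the other in this class, not how accurate either is. On this step: -51.9 kcal/mol less 4.4 kcal/mol gives -56.3 kcal/mol; at B3LYP-D3(BJ)/def2-SVP the calculation gives -56.4 kcal/mol, a gap of 0.1 kcal/mol, inside the margin; if the 4.4 kcal/mol is left out, the gap comes to 4.5 kcal/mol.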